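The bonds that change come first, and the step is this: `[Rh+2:6]<-1<-2<-3<-4(<-[n:2]5c(-c6[cH:4]cccc6OCC)nc(c6c5n(nn6)CCC)O)([O:3]C(=[O:1])C)<-[c]5([c]1(C)[c]4([c-]2([c]53C)C)C)C>>[Rh+2:6]<-1<-2<-3<-45(<-[n:2]6c(nc(c7c6n(CCC)nn7)O)-c6[c:4]5cccc6OCC)(<-[c]5(C)[c]1(C)[c]4([c]3([c-]25C)C)C)<-[O:3]=C(C)[OH:1]`. By the drawing, Rh6-C4 and H4-O1 form, and C4-H4 breaks. The step is a carbon-hydrogen cleavage at rhodium in which a bound carboxylate takes the hydrogen. In the starting complex Rh6 holds pentamethylcyclopentadienyl and acetate. The origin of the structures and energies is OrbMol v2, a neural network potential. N2 of the fused heterocycle also sits on Rh6, O3 links the acetate to the metal, O1 is the free carbonyl oxygen of that acetate, and C4 is the aryl carbon carrying H4. This is one step of the cycle, from a complex taken as already formed. The whole is a singly charged cation, taken without a counterion.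

The forecaster had the structures, the kind of step and a remark on the starting form, and no number. It reasoned that the cationic metal, though electrophilic, had little open space, and that much of the barrier lay in opening the acetate arm and turning the aryl ring toward the plane of the heterocycle, but it was mistaken about the arm, which is already open in the starting complex. It judged that the ethoxy group, on the far side from C4, added some twist and a little strain yet left C4 open, while O1 stood well placed to take H4 in a single concerted, early-to-middle transfer. The electron-poor heterocycle, it thought, made N2 a weaker donor and helped somewhat by leaving the metal more electrophilic. It therefore judged the barrier moderate. For the end, it weighed the strong metal to aryl bond in the new metallacycle against the loss of the anionic oxygen donor, and it settled on a step about thermoneutral and slightly uphill. At the saddle point it pictured the metal to carbon bond nearly formed and the bond from C4 to H4 well stretched.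

OrbMol v2 aims to copy ωB97M-V/def2-TZVPD; a small network taught at this level on similar steps corrected the electronic energies. The barrier starts from the form with one free carboxylate arm, not from the chelate. Counting starts at the starting minimum, in gas-phase electronic energy. The path passes over a saddle point 9.0 kcal/mol above the start. The path was traced from one initial conformer. On the barrier the forecaster said 16.0 kcal/mol, which is 7.0 kcal/mol too high. The end lies 8.3 kcal/mol below the start. For the end minus the start the forecast came to 2.0 kcal/mol, 10.3 kcal/mol too high. The electronic energies hold no zero-point energy, and a hydrogen moves in this step.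

The geometry comes next. Rh6-C4 is 2.67 Å at the start, 2.22 Å at the transition state and 2.02 Å at the end. The guess of 2.22 Å for Rh6-C4 at the transition state met the computed value. C4-H4 is 1.09 Å at the start and 1.32 Å at the transition state. The guess for C4-H4 at the transition state, 1.33 Å, was 0.01 Å too long. H4-O1 runs from 1.32 Å at the saddle to 0.98 Å at the end. At the saddle point the angle C4-H4-O1 comes to 166°. The acetate stays on the metal through O3 along the whole path: Rh6-O3 comes to 2.11 Å in the transition structure, against 2.06 Å at the start and 2.18 Å at the end. The angle O3-Rh6-C4 is 99° at the transition state. The angle N2-Rh6-C4 is 76° at the saddle and 78° at the end.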